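The question is how high the barrier of the step `CCOC(=O)[C:5]#[N+:9][N-:4]C.c1csc([CH:3]=[O:6])c1>>CCOC(=O)[C:5]1=[N:9][N:4](C)[C@@H:3](c2cccs2)[O:6]1` is, and which of its several values is meant.

Two bonds have to form, C5-O6 and N4-C3, and no bond has to break outright. O6-C3, the carbonyl double bond of the aldehyde, drops to a single bond. C5-N9 is drawn triple on the left and double on the right. The new ring has five atoms, C5, N9, N4, C3 and O6; C3 carries the thiophene ring, C5 the ester group and N4 the methyl group. The step drawn here, read from left to right, is a 1,3-dipolar cycloaddition of a nitrile imine to a carbonyl group.

How high does the saddle point of this step stand? How does that height move from one kind of energy to the next? From which zero is it counted?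

For the answer, the level is ωB97M-V/def2-TZVP//B3LYP-D3(BJ)/def2-SVP in the gas phase, the energies are given in electronic energy and a barrier is counted from the separated molecules, unless something else is named. The calculation finds an 8.1 kcal/mol barrier at ωB97M-V/def2-TZVP//B3LYP-D3(BJ)/def2-SVP in the gas phase, in electronic energy, above the separated molecules.

The next kind of energy takes in the zero-point vibrations, and here the step has an 8.8 kcal/mol barrier at ωB97M-V/def2-TZVP//B3LYP-D3(BJ)/def2-SVP in the gas phase, in electronic energy with zero-point energy, above the separated molecules. At B3LYP-D3(BJ)/def2-SVP in the gas phase, electronic energy with zero-point energy in place of electronic energy moves the barrier, counted from the separated molecules, by 0.7 kcal/mol: the two values count as about the same. Enthalpy comes next, with an 8.5 kcal/mol barrier at ωB97M-V/def2-TZVP//B3LYP-D3(BJ)/def2-SVP in the gas phase, in enthalpy, above the separated molecules. At B3LYP-D3(BJ)/def2-SVP in the gas phase, enthalpy in place of electronic energy moves the barrier, counted from the separated molecules, by 0.4 kcal/mol: the two values count as about the same.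

The next quantity is the one that enters a rate constant: the difference between the saddle point and the chosen starting point at a given temperature and standard state. For this step the calculation arrives at a 21.4 kcal/mol barrier at ωB97M-V/def2-TZVP//B3LYP-D3(BJ)/def2-SVP in the gas phase, in free energy (harmonic, 1 atm), above the separated molecules. At B3LYP-D3(BJ)/def2-SVP in the gas phase, free energy (harmonic, 1 atm) in place of electronic energy raises the barrier, counted from the separated molecules, by 13.3 kcal/mol. A separate treatment of the low vibrational modes brings a 22.8 kcal/mol barrier at ωB97M-V/def2-TZVP//B3LYP-D3(BJ)/def2-SVP in the gas phase, in free energy (low modes after Grimme, 1 atm), above the separated molecules. At B3LYP-D3(BJ)/def2-SVP in the gas phase, free energy (low modes after Grimme, 1 atm) in place of electronic energy raises the barrier, counted from the separated molecules, by 14.7 kcal/mol.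

The standard state is the last choice on the line. With the harmonic modes, the change brings a 19.5 kcal/mol barrier at ωB97M-V/def2-TZVP//B3LYP-D3(BJ)/def2-SVP in the gas phase, in free energy (harmonic, 1 M), above the separated molecules. With the low modes treated apart, it brings a 20.9 kcal/mol barrier at ωB97M-V/def2-TZVP//B3LYP-D3(BJ)/def2-SVP in the gas phase, in free energy (low modes after Grimme, 1 M), above the separated molecules.

So far every value has been counted from the separated molecules. The two partners also form a complex at the reactant end of the path, and that minimum is a zero of its own. Counted from it, the step has a 12.2 kcal/mol barrier at ωB97M-V/def2-TZVP//B3LYP-D3(BJ)/def2-SVP in the gas phase, in electronic energy, above the complex of the two partners. The same saddle point shows a 14.5 kcal/mol barrier at ωB97M-V/def2-TZVP//B3LYP-D3(BJ)/def2-SVP in the gas phase, in free energy (harmonic, 1 atm), above the complex of the two partners.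

How far apart do the two zeros lie? Counted from the complex of the two partners the barrier in electronic energy at B3LYP-D3(BJ)/def2-SVP in the gas phase is 6.1 kcal/mol higher than counted from the separated molecules. The depth of the complex is no sharp number here: in a double-zeta basis close partners borrow each other's basis functions, and that lowers both the complex and the transition state by a few kcal/mol against the separated molecules.

Where does the step lead? The path shows a -38.1 kcal/mol reaction energy at B3LYP-D3(BJ)/def2-SVP in the gas phase, in electronic energy, between the minima at the two ends of the path. The step has a -45.9 kcal/mol reaction energy at ωB97M-V/def2-TZVP//B3LYP-D3(BJ)/def2-SVP in the gas phase, in electronic energy, between the minima at the two ends of the path.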